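`[CH:8]#[N+:6][S-:4].C[C:9](C)=[CH:2]CC#N`

How far does the barrier of this ring closure move when the group on C2 changes from cyanomethyl to ethoxy?

Let us begin with what the drawings show. The cyanomethyl member runs `[CH:8]#[N+:6][S-:4].C[C:9](C)=[CH:2]CC#N>>C[C:9]1(C)[CH:8]=[N:6][S:4][C@@H:2]1CC#N`, and the ethoxy member runs `[CH:8]#[N+:6][S-:4].CCO[CH:2]=[C:9](C)C>>CCO[C@@H:2]1[S:4][N:6]=[CH:8][C:9]1(C)C`. Both alkenes carry the same two methyl groups on C9, and both meet the same partner, `[CH:8]#[N+:6][S-:4]`, whose chain runs C8, N6, S4. Two bonds form, C8-C9 and S4-C2. The group that varies sits directly on C2, an atom that gains a bond. The atom joining that group to C2 is a methylene carbon in one member and an oxygen in the other.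

From these structures the forecaster reasoned that the ethoxy group would raise the filled frontier orbital of the alkene and concentrate density on C9. It reasoned that the oxygen lone pair would also help at C2 as the sulfur approached. The forecaster thought the cyanomethyl group would lower that orbital slightly, and that the methylene would insulate the cyano group from any conjugative help. The forecaster concluded that the ethoxy member should have the lower barrier by a moderate margin.

The level is ωB97M-V/def2-TZVP//B3LYP-D3(BJ)/def2-SVP in the gas phase and the energies are given in electronic energy, unless something else is named; a barrier is counted from the separated molecules. The blind forecast that the ethoxy member would have the lower barrier holds: the barrier in electronic energy above the separated molecules at ωB97M-V/def2-TZVP//B3LYP-D3(BJ)/def2-SVP in the gas phase for the cyanomethyl member, 10.6 kcal/mol, is higher than that for the ethoxy member, 8.0 kcal/mol. Set side by side, the barrier in electronic energy above the separated molecules at ωB97M-V/def2-TZVP//B3LYP-D3(BJ)/def2-SVP in the gas phase of the ethoxy member lies 2.6 kcal/mol below that of the cyanomethyl member. The width of that gap: the blind forecast of 2.5 kcal/mol for the gap by which the ethoxy member would lie below the other, both barriers taken in electronic energy above the separated molecules at ωB97M-V/def2-TZVP//B3LYP-D3(BJ)/def2-SVP in the gas phase, came out 0.1 kcal/mol too small, which counts as a hit.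

Now we can look at the two transition states. Bond orders are Wiberg bond orders in the IAO basis, at B3LYP-D3(BJ)/def2-SVP. Start with S4-C2, the new bond at the carbon that carries the varied group. In the optimised structures, S4-C2 at the transition state of the ethoxy member, 3.15 Å, is longer than that bond at the transition state of the cyanomethyl member, 2.83 Å. In bond order, the share of its change in bond order that S4-C2 has made at the transition state of the cyanomethyl member, 24%, is larger than that at the transition state of the ethoxy member, 17%.

The other new bond is C8-C9, at the alkene carbon with the two methyl groups. For its distance, C8-C9 at the transition state of the ethoxy member, 2.15 Å, is shorter than that bond at the transition state of the cyanomethyl member, 2.21 Å. Turning to its bond order, the share of its change in bond order that C8-C9 has made at the transition state of the cyanomethyl member, 29%, and that at the transition state of the ethoxy member, 32%, are about the same. Along the path, the transition state is early in both members. At the end of the step, the reaction energy in electronic energy between the separate, relaxed molecules of the two sides at ωB97M-V/def2-TZVP//B3LYP-D3(BJ)/def2-SVP in the gas phase for the cyanomethyl member, -52.1 kcal/mol, and that for the ethoxy member, -52.9 kcal/mol, are about the same. For a second reading of the two barriers, the barrier in electronic energy above the separated molecules at B3LYP-D3(BJ)/def2-SVP in the gas phase for the cyanomethyl member, 5.8 kcal/mol, is higher than that for the ethoxy member, 2.2 kcal/mol.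

Does the S4-C2 distance at the transition state go along with the barrier here?

In this pair the lower barrier in electronic energy above the separated molecules at ωB97M-V/def2-TZVP//B3LYP-D3(BJ)/def2-SVP in the gas phase goes with the longer S4-C2 distance at the transition state.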